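`CC[C:8](C)=[N+:7]=[N-:3].N#CC[CH:4]=[CH2:1]`

Bonds that have to be made: C8-C4 forms and N3-C1 forms. Those are the two new bonds, and nothing is marked as breaking outright. Alongside them, C4-C1 and C8-N7 each drop to a single bond, as the drawn structures show.

The two molecules are `CC[C:8](C)=[N+:7]=[N-:3]` and `N#CC[CH:4]=[CH2:1]`. In the diazo compound, C8 carries an ethyl and a methyl group and is double-bonded to N7, which bears the formal positive charge; N3 at the end bears the formal negative charge. In the alkene, C1 is the methylene end and C4 carries the cyanomethyl group. Joining C8 to C4 and N3 to C1 closes a ring through C8, N7, N3, C1 and C4, so the product `CC[C@@:8]1(C)[N:7]=[N:3][CH2:1][C@@H:4]1CC#N` has a five-membered ring with a nitrogen-nitrogen double bond between N7 and N3. C8 and C4 both become stereocentres, next to each other in the ring.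

Note to self on how the energies were obtained. The saddle point and the minima on both sides were optimised at B3LYP-D3(BJ)/def2-SVP in the gas phase, and every other level is a single point on those structures. Convention for these notes: unless something else is named, an energy here is an electronic energy at B3LYP-D3(BJ)/def2-SVP in the gas phase, and a barrier is counted from the separated molecules.

Questions I want answered. How high is the barrier at the geometry's own level? By how much does the number differ when each of the other four levels is put on the same structures, and in which direction?

Shifts before absolute values, one name after another. With the first of the two basis sets paired with this name, set against B3LYP-D3(BJ)/def2-SVP, M06-2X/6-31G(d)//B3LYP-D3(BJ)/def2-SVP raises the barrier, counted from the separated molecules, by 1.1 kcal/mol, both in electronic energy in the gas phase. With the second one, set against B3LYP-D3(BJ)/def2-SVP, M06-2X/6-311+G(d,p)//B3LYP-D3(BJ)/def2-SVP raises the barrier, counted from the separated molecules, by 2.2 kcal/mol, both in electronic energy in the gas phase. Next name: set against B3LYP-D3(BJ)/def2-SVP, PBE0-D3(BJ)/def2-TZVP//B3LYP-D3(BJ)/def2-SVP raises the barrier, counted from the separated molecules, by 1.3 kcal/mol, both in electronic energy in the gas phase. And for the remaining level, set against B3LYP-D3(BJ)/def2-SVP, ωB97M-V/def2-TZVP//B3LYP-D3(BJ)/def2-SVP raises the barrier, counted from the separated molecules, by 3.5 kcal/mol, both in electronic energy in the gas phase.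

Now the barriers themselves. The starting value from the optimisation is an 8.4 kcal/mol barrier in electronic energy above the separated molecules at B3LYP-D3(BJ)/def2-SVP in the gas phase. The single points then come in the same order as above. The saddle point gets a 9.5 kcal/mol barrier in electronic energy above the separated molecules at M06-2X/6-31G(d)//B3LYP-D3(BJ)/def2-SVP in the gas phase. Changing the basis set under the same name yields a 10.6 kcal/mol barrier in electronic energy above the separated molecules at M06-2X/6-311+G(d,p)//B3LYP-D3(BJ)/def2-SVP in the gas phase. After that I have a 9.7 kcal/mol barrier in electronic energy above the separated molecules at PBE0-D3(BJ)/def2-TZVP//B3LYP-D3(BJ)/def2-SVP in the gas phase. The final entry is an 11.9 kcal/mol barrier in electronic energy above the separated molecules at ωB97M-V/def2-TZVP//B3LYP-D3(BJ)/def2-SVP in the gas phase.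

Reaction energies, kept apart from the barriers, same order. How does the ring product stand against the two separate starting molecules? For the optimised structures themselves the computed value is a reaction energy of -36.1 kcal/mol in electronic energy between the separate, relaxed molecules of the two sides at B3LYP-D3(BJ)/def2-SVP in the gas phase. The next level returns a reaction energy of -45.3 kcal/mol in electronic energy between the separate, relaxed molecules of the two sides at M06-2X/6-31G(d)//B3LYP-D3(BJ)/def2-SVP in the gas phase. Then comes a reaction energy of -41.8 kcal/mol in electronic energy between the separate, relaxed molecules of the two sides at M06-2X/6-311+G(d,p)//B3LYP-D3(BJ)/def2-SVP in the gas phase. The fourth entry is a reaction energy of -41.5 kcal/mol in electronic energy between the separate, relaxed molecules of the two sides at PBE0-D3(BJ)/def2-TZVP//B3LYP-D3(BJ)/def2-SVP in the gas phase. Closing the set is a reaction energy of -42.4 kcal/mol in electronic energy between the separate, relaxed molecules of the two sides at ωB97M-V/def2-TZVP//B3LYP-D3(BJ)/def2-SVP in the gas phase.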